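Reading the groups off `CN(N)[C:9](C[CH:7](O)[CH2:4][OH:1])=[O:6]>>CN(N)[C:9]1([OH:6])C[CH:7]1O.[O:1]=[CH2:4]`: C9 is a carbonyl carbon, double-bonded to O6, and it also carries a nitrogen with a methyl and an amino group on it. A methylene links C9 to C7. C7 bears a hydroxyl group and C4, a second methylene carbon, and C4 bears the oxygen O1 with its hydrogen H1.

On the product side, C9, the linking methylene and C7 make a three-membered ring, O6 is a hydroxyl oxygen on C9, and C4 and O1 have left as formaldehyde. Bond by bond: C7-C9 forms and O6-H1 forms, C7-C4 breaks and O1-H1 breaks. C4-O1 rises to a double bond and C9-O6 drops to a single bond. So H1 passes from O1 to O6, and C9 takes the place of C4 on C7. At the saddle point the reacting atoms C9, O6, H1, O1, C4 and C7 form a ring of six atoms.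

The saddle point and the minima on both sides were optimised at B3LYP-D3(BJ)/def2-SVP in gas phase. Every other level is a single point on those structures. What does this step cost at each level? What does the reaction energy come to? And how far does each barrier sit from the number at the geometry's own level?

Bookkeeping for later: barriers are counted from the minimum at the reactant end of the path; unless something else is named they are given in electronic energy, in the gas phase, at B3LYP-D3(BJ)/def2-SVP. The level that made the geometry has a barrier in electronic energy above the minimum at the reactant end of the path at B3LYP-D3(BJ)/def2-SVP in the gas phase that comes to 76.6 kcal/mol. The first single point comes in at a barrier in electronic energy above the minimum at the reactant end of the path at B3LYP/def2-SVP//B3LYP-D3(BJ)/def2-SVP in the gas phase that comes to 77.9 kcal/mol. Next stands a barrier in electronic energy above the minimum at the reactant end of the path at M06-2X/def2-TZVP//B3LYP-D3(BJ)/def2-SVP in the gas phase that comes to 79.1 kcal/mol. The third single point yields a barrier in electronic energy above the minimum at the reactant end of the path at ωB97M-V/def2-TZVP//B3LYP-D3(BJ)/def2-SVP in the gas phase that comes to 80.5 kcal/mol.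

Now the other end of the path, with the levels in the same order. The geometry's own level has a reaction energy in electronic energy between the minima at the two ends of the path at B3LYP-D3(BJ)/def2-SVP in the gas phase that comes to 56.5 kcal/mol. Next comes a reaction energy in electronic energy between the minima at the two ends of the path at B3LYP/def2-SVP//B3LYP-D3(BJ)/def2-SVP in the gas phase that comes to 56.1 kcal/mol. After that stands a reaction energy in electronic energy between the minima at the two ends of the path at M06-2X/def2-TZVP//B3LYP-D3(BJ)/def2-SVP in the gas phase that comes to 51.9 kcal/mol. The third single point yields a reaction energy in electronic energy between the minima at the two ends of the path at ωB97M-V/def2-TZVP//B3LYP-D3(BJ)/def2-SVP in the gas phase that comes to 52.9 kcal/mol.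

Back to the barrier, for the shifts. As for the dispersion term, at B3LYP-D3(BJ)/def2-SVP, in electronic energy, the D3(BJ) dispersion term lowers the barrier, counted from the minimum at the reactant end of the path, by 1.2 kcal/mol. Moving on to the next level, set against B3LYP-D3(BJ)/def2-SVP, M06-2X/def2-TZVP//B3LYP-D3(BJ)/def2-SVP raises the barrier, counted from the minimum at the reactant end of the path, by 2.5 kcal/mol, both in electronic energy in the gas phase. Finally, set against B3LYP-D3(BJ)/def2-SVP, ωB97M-V/def2-TZVP//B3LYP-D3(BJ)/def2-SVP raises the barrier, counted from the minimum at the reactant end of the path, by 3.9 kcal/mol, both in electronic energy in the gas phase.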